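`[Pd+:2]([c:6]1c(NS(=O)(=O)c2ccc(C(C)(C)C)cc2)noc1C)(<-[P:1](C1CCCCC1)(C1CCCCC1)C1CCCCC1)<-[OH:4][B-:3]([c:5]1cccs1)(O)O`

Two aryl groups sit in this step. A thienyl ring hangs on B3 through C5, and an isoxazole ring hangs on Pd2 through C6. Here is the step: `[Pd+:2]([c:6]1c(NS(=O)(=O)c2ccc(C(C)(C)C)cc2)noc1C)(<-[P:1](C1CCCCC1)(C1CCCCC1)C1CCCCC1)<-[OH:4][B-:3]([c:5]1cccs1)(O)O>>[Pd:2](<-[P:1](C1CCCCC1)(C1CCCCC1)C1CCCCC1)([c:5]1cccs1)(<-[OH:4][B:3](O)O)[c:6]1c(onc1NS(c1ccc(C(C)(C)C)cc1)(=O)=O)C`

The step is an aryl transfer from boron to palladium (a transmetalation). Pd2 carries tricyclohexylphosphine through P1. O4 belongs to B3 and also leans on Pd2, as a bridge between the metal and boron. B3 holds two further hydroxyl groups and the thienyl ring, four bonds in all, and the drawing marks it with a minus charge. Pd2 wears a plus charge. On the isoxazole, C6 has a methyl-bearing carbon on one side and a sulfonamide-bearing carbon on the other. The sulfonamide ends in a para tert-butylphenyl ring. C5 leaves B3 for Pd2. The neural network potential OrbMol v2 yielded energies and coordinates.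

I have four things to settle. Where is C5 at the outset, relative to the metal? How far does C5-B3 stretch on the way up? Which atom faces which across Pd2 at the top? What does the climb cost?

C5 already touches Pd2 at the start, though the drawing shows no bond between the two. I follow the travelling carbon first. Pd2-C5 moves from 2.31 Å through 2.11 Å at the top to 2.04 Å. C5-B3 runs from 1.67 Å at the outset to 2.04 Å at the top. Now boron and its bridge. B3-O4 stands at 1.48 Å at the top, against 1.55 Å at the outset and 1.40 Å at the finish. The sum of the three oxygen-boron-oxygen angles at B3 goes from 329° at the outset to 345° at the top and to 360° at the finish. Then the frame around the metal. At the top C5 stands opposite P1, and O4 opposite C6. At the top the angle C6-Pd2-C5 comes to 89°; it is 102° at the outset and 83° at the finish. The angle C6-Pd2-O4 is 170° at the outset, 168° at the top and 175° at the finish. The phosphine arm comes last among the distances. At the outset Pd2-P1 is 2.25 Å, at the top 2.31 Å, at the finish 2.38 Å.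

Energies next. The scale is gas-phase electronic energy, from the first minimum, unless said otherwise. The climb costs an 8.7 kcal/mol barrier in electronic energy. The barrier belongs to one initial conformer. The same climb carries a free energy barrier of 7.9 kcal/mol at 298 K (low modes after Grimme). The step ends 5.5 kcal/mol below its start in electronic energy. In free energy at 298 K the end lies at -6.2 kcal/mol against the start. I also write down a return barrier of 14.2 kcal/mol in electronic energy. The potential imitates ωB97M-V in def2-TZVPD. In the end drawing both aryl groups sit on Pd2, the charges are gone, and O4 ties boric acid to the metal. Only this step of the coupling was computed, starting from the bound boronate.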